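`CO[B:4](OC)[C@H:5]1[CH:8]=[CH:3][CH:9]=[C:7]1c1ccncc1>>CO[B:4](OC)[C@@H:8]1[CH:5]=[C:7](c2ccncc2)[CH:9]=[CH:3]1`

`CO[B:4](OC)[C@@H:5]1[CH:8]=[CH:3][CH:9]=[C:7]1c1ccco1>>CO[B:4](OC)[C@H:8]1[CH:5]=[C:7](c2ccco2)[CH:9]=[CH:3]1`

As drawn, from left to right, either reaction is a [1,5]-sigmatropic shift of a boryl group around a cyclopentadiene ring.

In the 4-pyridyl member and the 2-furyl member alike, the reactant is a cyclopentadiene bearing a dimethoxyboryl group, with a five-membered carbon ring made up of C5, C8, C3, C9 and C7. C5 is the saturated ring carbon: it carries one hydrogen and is bonded to the boron atom B4, and its ring neighbours are C8 and C7. The ring double bonds are C8-C3 and C9-C7. In both reactions the bond B4-C8 forms and the bond B4-C5 breaks in the same step. Within the ring, C5-C7 rises to a double bond, C3-C9 rises to a double bond, C8-C3 drops to a single bond and C9-C7 drops to a single bond. The one group that differs stands on C7. In the 4-pyridyl member it is a six-membered ring with one nitrogen, bound through the carbon opposite that nitrogen; in the 2-furyl member it is a five-membered ring with one oxygen, bound through a carbon next to that oxygen. C7 neither gains nor loses a bond to boron: it is a direct ring neighbour of C5, the atom that loses boron, and C5 stands between it and C8. The products are isomeric cyclopentadienes in which C8 is the saturated ring carbon, holding one hydrogen and the boryl group, and the varied group remains on C7.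

Every barrier below is computed at B3LYP-D3(BJ)/def2-SVP in the gas phase; both kinds of energy rest on the geometries computed at B3LYP-D3(BJ)/def2-SVP, and the harmonic frequencies are computed there too; for either member a barrier is the height above the reactant at its lowest located minimum; which barrier is the lower is said only for gaps over 1.0 kcal/mol; a free energy here means 298.15 K and an ideal gas at 1 atm for every molecule. In electronic energy, the 4-pyridyl member has a barrier of 14.8 kcal/mol and the 2-furyl member one of 17.7 kcal/mol; the gap is 2.9 kcal/mol, and the lower barrier is the 4-pyridyl member's. The 4-pyridyl member's barrier stands at 14.6 kcal/mol and the 2-furyl member's at 16.6 kcal/mol in free energy; the 4-pyridyl member's is the lower by 2.0 kcal/mol. The barriers move by -0.2 kcal/mol for the 4-pyridyl member and by -1.1 kcal/mol for the 2-furyl member between electronic energy and free energy; taken as the 2-furyl member's barrier less the 4-pyridyl member's, the gap is +2.9 kcal/mol in electronic energy and +2.0 kcal/mol in free energy, a move of 0.9 kcal/mol. For the 71 pairs counted in this class, which 53 reactions make up, a gap moves by 0.3 kcal/mol in the median where a barrier moves by 0.6 kcal/mol (sizes alone), and by 0.7 kcal/mol or less in eight pairs of ten; where the gap is called in electronic energy, in 45 pairs, the order holds in free energy in 36, turns in none and is too close to call in 9; the count holds this pair too. Should a further pair of this class come up, the gap in free energy is estimated as the gap in electronic energy, plus or minus 0.7 kcal/mol in eight cases of ten; a single barrier is another matter: its median move, 0.6 kcal/mol, is at least twice the gap's, 0.3 kcal/mol; what is counted is how the change of the kind of energy carries through a pair, not the error of the harmonic treatment. For this pair the gap's move is 0.9 kcal/mol: beyond the 0.7 kcal/mol of eight in ten; the order of the two holds, with the 4-pyridyl member the lower in electronic energy as in free energy.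

How often such an estimate holds was counted on some computed cases of the class; for further cases it may hold less often.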